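Which bonds are new and which are gone when the reactant of this step becomes its product, and what sits at the reacting atoms? The reactant `C/[N:9]=[CH:5]/[O:1][C:3](=O)c1ccc(Br)cc1` has a methyl group on N9, and N9 is doubly bonded to C5; C5 carries one hydrogen and is singly bonded to O1, and O1 is singly bonded to C3, the carbonyl carbon of a benzoyl group whose ring bears bromine para to that carbonyl. The product `C[N:9]([CH:5]=[O:1])[C:3](=O)c1ccc(Br)cc1` is an imide: N9 carries the methyl group, a formyl group built on C5 and the bromobenzoyl group built on C3. The step drawn here, read from left to right, is a Mumm rearrangement. As drawn, the reactant holds the four reacting atoms in an open chain, N9, C5, O1, C3, with N9 and C3 at its two ends. The new bond on the product side is N9-C3, and it joins those two ends. The bond that is gone is O1-C3, and C5 remains the sole partner of O1. C5-O1 rises to a double bond. C5-N9 drops to a single bond. The reactant has one carbonyl group, at C3; the product has two, at C3 and C5, both on N9. Reaction energies are differences between the reactant and the product, each at its lowest located minimum; the energies are electronic, in the gas phase; the two levels differ in how the energy is computed, not in the structures: the geometries are those of B3LYP-D3(BJ)/def2-SVP. This step's reaction energy reads -15.5 kcal/mol at B3LYP/def2-SVP and -18.1 kcal/mol at B3LYP-D3(BJ)/def2-SVP, a shift of -2.6 kcal/mol. Over 147 counted steps of this class, shifts run from -3.3 kcal/mol to -1.1 kcal/mol in eight cases of ten, with a median of -2.5 kcal/mol; among those counted, this step lies inside that span. As to a further step of the class, take 2.5 kcal/mol off the value at B3LYP/def2-SVP, and the result estimates that step's reaction energy at B3LYP-D3(BJ)/def2-SVP, give or take 1.4 kcal/mol, that span's farthest reach from its median; what the margin covers is the shift's spread among the counted steps, not the error of either level. This step by the rule: -15.5 kcal/mol less 2.5 kcal/mol comes to -18.0 kcal/mol; the calculation at B3LYP-D3(BJ)/def2-SVP has -18.1 kcal/mol, a gap of 0.1 kcal/mol, inside the margin.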